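Look at this reaction with nothing but the structures in front of you: `[C@@H:9]1([C@H:7]([O:4][C:1](C)=[O:8])C(N1c1cc(O)c(cc1)OC)=O)c1cc(c(c(c1)OC)OC)OC>>Oc1cc(ccc1OC)N1[C:9](=[CH:7]C1=O)c1cc(c(c(c1)OC)OC)OC.[OH:8][C:1](=[O:4])C`. Read left to right, the step is a loss of acetic acid from an acetate. What was the forecaster's first thought? The forecaster thought that the acetoxy group and H9 lay on the same ring face, so a cyclic transition state should be available.

Now read the drawing yourself. The reactant holds a four-membered lactam ring. C7 carries the acetate through O4, and C9 carries H9 and the trimethoxyphenyl group. O8-H9 forms, while C7-O4 and C9-H9 break. C7-C9 becomes a double bond, O4-C1 becomes double, and C1-O8 falls to a single bond.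

How high should the barrier be? The forecaster reasoned that a double bond forced into so small a ring would bring the product little relief. It reasoned that the lactam carbonyl next to C7 would destabilise the cationic character building at that carbon. It also reasoned that H9 would be relatively acidic beside the nitrogen and the aryl ring. The forecaster thought that the electron-rich trimethoxyphenyl group and the nitrogen lone pair would stabilise the developing double bond. It judged that the factors raising the barrier would outweigh these two offsets.

And the transition state? The forecaster pictured an asynchronous transition state led by cleavage of C7-O4. It reasoned that the acidic hydrogen and the basic carbonyl oxygen would also push the proton transfer forward at C9-H9.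

So what does the calculation say? The source of both energies and geometries is the neural network potential OrbMol v2. The potential stands in for ωB97M-V in def2-TZVPD. A small network trained on similar steps at the potential's target DFT level corrected the electronic energies. Gas-phase electronic energy is meant, measured from the path's first minimum. How high is the step? The calculation puts it at an activation barrier of 61.6 kcal/mol. The blind guess of 58.0 kcal/mol for the barrier ended up 3.6 kcal/mol too low. The step also comes with a 19.5 kcal/mol reaction energy, between the path's two minima, with the products together as one complex. The barrier belongs to a single starting conformer.

How far have the bonds come at the transition state? The bond orders are Wiberg's, from GFN2-xTB. Inside the acetate you find a C1-O8 bond order of 1.34 at the transition state and an O4-C1 bond order of 1.52. In the ring there is a C7-C9 bond order of 1.35. The three bonds that form or break show an O8-H9 bond order of 0.60, a C7-O4 bond order of 0.38 and a C9-H9 bond order of 0.22. By these bond orders C9-H9 is further broken than C7-O4, so the guess that cleavage of C7-O4 would lead did not hold.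

Now turn to the lengths, beginning with the bond that ties the acetate to the ring. The computed structures have C7-O4 of length 1.41 Å at the reactant end and C7-O4 measuring 1.86 Å at the saddle. The forecast of 2.20 Å for C7-O4 turned out 0.34 Å too long. What about the new bond to hydrogen? Here you see O8-H9 measuring 1.10 Å in the transition structure and O8-H9 measuring 0.98 Å at the product end of the path. And the hydrogen's old bond to carbon? The optimised structures have C9-H9 measuring 1.09 Å at the reactant end and C9-H9 measuring 1.55 Å at the transition state. The forecast of 1.32 Å for C9-H9 was 0.23 Å too short. Zero-point energy is left out of the electronic energies, while a hydrogen moves in this step.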